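How high is the barrier of this step, if one saddle point can be quoted as several numbers?

Let us take it slowly, and look first at the drawing: `C[S@:8](=[O:3])[CH2:2]/[CH:5]=[CH:7]/C=O>>C[S:8][O:3][C@H:7](C=O)[CH:5]=[CH2:2]`. In the reactant S8 carries a methyl group and O3, and it is bonded to C2, a methylene carbon. C2 is joined to C5, and C5 is double-bonded to C7, which bears the aldehyde group. C7-O3 forms and C2-S8 breaks in the same step. C5-C2 rises to a double bond, and C7-C5 and S8-O3 drop to single bonds. At the transition state the reacting atoms form a ring of five atoms. The step drawn here, read from left to right, is a [2,3]-sigmatropic rearrangement of an allylic sulfoxide or selenoxide (the Mislow-Evans type).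

The forecaster reasoned that conjugation between the aldehyde and the C7-C5 double bond would be lost in the product. It reasoned that a sulfoxide should lie under its sulfenate ester. The forecaster concluded that the step should be uphill. The forecaster mistakenly argued that the aldehyde should make C7 an electrophilic end that draws O3 in, though the electrophilic end of this double bond is the β carbon, C5. That supposed pull was thought to ease the bond-forming side and partly offset the cost of breaking the carbon-sulfur bond.

Now for numbers: energies are given in electronic energy at ωB97M-V/def2-TZVP//B3LYP-D3(BJ)/def2-SVP in the gas phase and a barrier is counted from the reactant at its lowest located minimum, unless something else is named. The calculation arrives at a barrier of 28.7 kcal/mol in electronic energy above the reactant at its lowest located minimum at ωB97M-V/def2-TZVP//B3LYP-D3(BJ)/def2-SVP in the gas phase. The blind forecast of 23.0 kcal/mol for the barrier in electronic energy above the reactant at its lowest located minimum at ωB97M-V/def2-TZVP//B3LYP-D3(BJ)/def2-SVP in the gas phase lies 5.7 kcal/mol under the calculated value.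

That is the bare electronic energy, and the other kinds of energy come one at a time. Zero-point energy brings us to a barrier of 27.8 kcal/mol in electronic energy with zero-point energy above the reactant at its lowest located minimum at ωB97M-V/def2-TZVP//B3LYP-D3(BJ)/def2-SVP in the gas phase. Enthalpy comes next, with a barrier of 27.5 kcal/mol in enthalpy above the reactant at its lowest located minimum at ωB97M-V/def2-TZVP//B3LYP-D3(BJ)/def2-SVP in the gas phase. Free energy then gives a barrier of 28.7 kcal/mol in free energy (harmonic, 1 atm) above the reactant at its lowest located minimum at ωB97M-V/def2-TZVP//B3LYP-D3(BJ)/def2-SVP in the gas phase.

The treatment of low modes after Grimme gives each vibration an entropy between that of a harmonic oscillator and that of a free rotor, closer to the rotor the softer the vibration, while zero-point energy and enthalpy stay harmonic. With that treatment we arrive at a barrier of 28.3 kcal/mol in free energy (low modes after Grimme, 1 atm) above the reactant at its lowest located minimum at ωB97M-V/def2-TZVP//B3LYP-D3(BJ)/def2-SVP in the gas phase. The other standard state gives a barrier of 28.7 kcal/mol in free energy (harmonic, 1 M) above the reactant at its lowest located minimum at ωB97M-V/def2-TZVP//B3LYP-D3(BJ)/def2-SVP in the gas phase and a barrier of 28.3 kcal/mol in free energy (low modes after Grimme, 1 M) above the reactant at its lowest located minimum at ωB97M-V/def2-TZVP//B3LYP-D3(BJ)/def2-SVP in the gas phase.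

Now keep the structures and change the method: with the saddle point and the minima on both sides kept as optimised at B3LYP-D3(BJ)/def2-SVP, the barrier in electronic energy above the reactant at its lowest located minimum in the gas phase comes to 13.4 kcal/mol at B3LYP-D3(BJ)/def2-SVP, 17.2 kcal/mol at B3LYP/6-31G(d), 17.6 kcal/mol at PBE0-D3(BJ)/def2-SVP, 20.3 kcal/mol at ωB97X-D/def2-SVP and 28.7 kcal/mol at ωB97M-V/def2-TZVP. Taken one at a time, going from B3LYP-D3(BJ)/def2-SVP to B3LYP/6-31G(d)//B3LYP-D3(BJ)/def2-SVP, in electronic energy in the gas phase, raises the barrier, counted from the reactant at its lowest located minimum, by 3.8 kcal/mol. Next, going from B3LYP-D3(BJ)/def2-SVP to PBE0-D3(BJ)/def2-SVP//B3LYP-D3(BJ)/def2-SVP, in electronic energy in the gas phase, raises the barrier, counted from the reactant at its lowest located minimum, by 4.2 kcal/mol. Then, going from B3LYP-D3(BJ)/def2-SVP to ωB97X-D/def2-SVP//B3LYP-D3(BJ)/def2-SVP, in electronic energy in the gas phase, raises the barrier, counted from the reactant at its lowest located minimum, by 6.9 kcal/mol.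

Continuum solvent comes last: the barrier, counted from the reactant at its lowest located minimum, rises by 4.6 kcal/mol on the way from the gas phase into a conductor-like polarizable continuum model of acetonitrile, at B3LYP-D3(BJ)/def2-SVP, in electronic energy, and the barrier, counted from the reactant at its lowest located minimum, rises by 3.8 kcal/mol on the way from the gas phase into the SMD (solvation model based on density) continuum model of acetonitrile, at B3LYP-D3(BJ)/def2-SVP, in electronic energy. A second solvent has two answers as well: the barrier, counted from the reactant at its lowest located minimum, rises by 2.5 kcal/mol on the way from the gas phase into a conductor-like polarizable continuum model of toluene, at B3LYP-D3(BJ)/def2-SVP, in electronic energy, and the barrier, counted from the reactant at its lowest located minimum, rises by 2.0 kcal/mol on the way from the gas phase into the SMD (solvation model based on density) continuum model of toluene, at B3LYP-D3(BJ)/def2-SVP, in electronic energy.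

That leaves the place where the step leads. The step ends with a reaction energy that comes to 4.6 kcal/mol in electronic energy between the minima at the two ends of the path at ωB97M-V/def2-TZVP//B3LYP-D3(BJ)/def2-SVP in the gas phase. The same ends show a reaction energy that comes to -3.4 kcal/mol in electronic energy between the minima at the two ends of the path at B3LYP-D3(BJ)/def2-SVP in the gas phase. A third figure is a reaction energy that comes to 6.0 kcal/mol in electronic energy between the reactant and the product, each at its lowest located minimum at ωB97M-V/def2-TZVP//B3LYP-D3(BJ)/def2-SVP in the gas phase. The blind forecast of 9.0 kcal/mol for the reaction energy in electronic energy between the reactant and the product, each at its lowest located minimum at ωB97M-V/def2-TZVP//B3LYP-D3(BJ)/def2-SVP in the gas phase lies 3.0 kcal/mol over the calculated value.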